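Take the structure as drawn. `Cc1cc[c:6](-[c:2]2[n:8](-[c:7]3[c:1]([CH3:11])ccc[c:5]3[CH3:3])/[c:10](=[N:12]/NC(=O)c3ccc(O)cc3)s[cH:9]2)[cH:4]c1` Begin at the far end, where a hydroxyl group sits on a benzene ring, opposite a carbonyl group. That carbonyl leads through an unlabelled nitrogen to N12, and N12 is doubly bonded to C10. C10 belongs to a ring holding sulfur, C9, C2 and N8, and C2 carries a tolyl group through C6. Step on to N8 and you arrive at the moving part: N8-C7, the bond to a benzene ring with methyl groups on C1 and C5. No bond forms or breaks: this is a biaryl-type turn through the plane. Now, what flanks that bond? Around N8-C7, C10 bears a nitrogen substituent, C2 bears an aryl ring, C1 bears a methyl group and C5 bears a methyl group. OrbMol v2 (a neural network potential) yielded both geometries and energies.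

The forecaster, given only the drawing, reasoned that N8 sat between substituted C2 and C10, so the dimethylphenyl ring would stand almost at right angles to the sulfur ring, a little short of it as the flanks were unequal. Overlap across N8-C7 was judged too weak to compete with the steric penalty. In the flat form both methyl groups had to pass their neighbours at once, the one on C1 pressing on C2 and C6, the one on C5 pressing on C10 and N12. The contact at N12 looked the softer, as that nitrogen turned mainly its lone pair toward the methyl group while the hydrazide arm pointed away. The tolyl side looked the harder, though that ring could swing upright and bend away, and the wide exterior angles of the sulfur ring offered some relief. Bending of N8-C7 in the plane, splaying of the methyl groups and a little puckering were also counted on. Even so, passing both methyl groups stayed costly, and the forecaster committed to a high barrier, enough to make the turn slow.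

The potential stands in for ωB97M-V in def2-TZVPD. Who meets whom on the way through? At the saddle point C2 faces C1 and C10 faces C5. The angle between the two ring planes reads 5° in the transition state, against about 75° in the form it leaves and about 80° in the form it reaches. For the twist at the start the forecast came to 84°, about 9° too wide. The dihedral angle C2-N8-C7-C5 is 172° at the transition state. At the transition state, where C2 meets C1, C6···H11 is down to 2.52 Å. At the transition state, where C10 meets C5, N12···H3 is down to 2.34 Å. At the saddle point N8-C7 comes to 1.43 Å; it is 1.43 Å in the form it leaves and 1.44 Å in the form it reaches. The angle C2-N8-C7 is 125° in the form it leaves, 128° at the saddle and 125° in the form it reaches. A turn about C6-C2 comes with the motion.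

How high is the pass? Counting starts at the first minimum, in gas-phase electronic energy. The turn demands a climb of 41.3 kcal/mol to the saddle point. The path began from a single initial conformer. The guess for the barrier, 28.0 kcal/mol, lay 13.3 kcal/mol too low. And where does the turn end? The end minus the start comes to 0.4 kcal/mol, and the two count as level. One ring is symmetric about the axis in the drawing, so a turn in the opposite sense brings equivalent atoms together; it was not computed.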